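Let us start with what is on the board. One partner is `C/C=C\O`, with labels `O/[CH:2]=[CH:3]\[CH3:6]`: a hydroxyl group sits on C2, C2 is doubly bonded to C3, and C3 carries the methyl carbon C6, which bears H6. The other partner is `C#CC`, with labels `C[C:7]#[CH:4]`: a triple bond between C7 and C4, with a methyl group on C7 and a lone hydrogen on C4. The product we are heading for is `C=CC(O)C(=C)C`.

Reading one side against the other, C2-C7 forms, C4-H6 forms, and C6-H6 breaks. In the drawings C3-C6 rises to a double bond and C2-C3 drops to a single bond. The triple bond of the alkyne ends up as a double bond. The reacting atoms C2, C3, C6, H6, C4 and C7 close a ring of six atoms at the transition state.

What would one expect from the drawings alone? The forecaster reasoned that neither partner carries a group that would support an intermediate, so it expected a path in one stage through a single transition state. The forecaster thought that the hydroxyl group would help little with the new carbon-carbon bond, and it judged that an alkyne without any acceptor group should be a poor reaction partner, so the barrier was expected to be high. On timing, the forecaster pictured the hydrogen already travelling between its two carbons while the carbon-carbon contact should still be long, so C4-H6 was expected to change before C2-C7. The forecaster argued that the bonds exchanged should be of comparable strength (probably a mistake, since a π bond of the alkyne is traded for a stronger σ bond), so the transition state should sit midway.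

Now we walk along the path, and we need our conventions. On energies, barriers are counted from the complex of the two partners; unless something else is named they are given in electronic energy, in the gas phase, at B3LYP-D3(BJ)/def2-SVP. On bonding, the bond orders are of Wiberg's kind, in the IAO basis.

We go straight to the top and look at where H6 stands between C6 and C4, and at the gap between C2 and C7: at 40% of the stretch of the path in which the bonds change the electronic energy at B3LYP-D3(BJ)/def2-SVP in the gas phase is 37.4 kcal/mol above the complex of the two partners, with C4-H6 at 1.42 Å (bond order 0.42), C2-C7 at 2.26 Å (0.32), C6-H6 at 1.35 Å (0.50). For the reaction the calculation gives a 37.4 kcal/mol barrier in electronic energy above the complex of the two partners at B3LYP-D3(BJ)/def2-SVP in the gas phase. With the second functional on the same geometry it gives a 43.6 kcal/mol barrier in electronic energy above the complex of the two partners at ωB97M-V/def2-TZVP//B3LYP-D3(BJ)/def2-SVP in the gas phase. On the height: the blind forecast of 36.0 kcal/mol for the barrier in electronic energy above the complex of the two partners at B3LYP-D3(BJ)/def2-SVP in the gas phase came out 1.4 kcal/mol too low, which counts as a hit.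

Where on the path is this summit? The transition state comes at 40% of the stretch of the path in which the bonds change. On the position: the blind forecast that the transition state would be central holds: judged by how far the bond changes have come, the transition state is central.

How do the two bonds to H6 compare up there? The calculation says that C6-H6 and C4-H6 are about equally far along at the transition state. On the sequence of the two new bonds: the blind forecast that C4-H6 would change before C2-C7 along the path has the numbers leaning in its favour: they put C4-H6 ahead, though not by enough on every measure for a firm call.

Next we look near the product end, where the thing to watch is the carbon-carbon contact: at 96% of the stretch of the path in which the bonds change the electronic energy at B3LYP-D3(BJ)/def2-SVP in the gas phase is -6.7 kcal/mol above the complex of the two partners, with C4-H6 at 1.09 Å (bond order 0.92), C2-C7 at 1.74 Å (0.86), C6-H6 at 2.05 Å (0.03).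

That leaves the shape of the whole path: the blind forecast that the path would run in one stage holds: the path runs in one stage.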